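`C[c:8]1[n:7][n:2][cH:10][n:6][n:11]1.CC/[CH:5]=[CH:1]/[N+](=O)[O-]>>CC[C@H:5]1[C@@:8]2(C)[N:7]=[N:2][C@H:10]([N:6]=[N:11]2)[C@@H:1]1[N+](=O)[O-]`

`C[c:8]1[n:7][n:2][cH:10][n:6][n:11]1.O=[N+]([O-])/[CH:1]=[CH:5]/C(F)(F)F>>C[C@:8]12[N:7]=[N:2][C@H:10]([N:6]=[N:11]1)[C@H:1]([N+](=O)[O-])[C@H:5]2C(F)(F)F`

Taken from left to right as drawn, each of the two reactions is a Diels-Alder reaction of an azine with an alkene or allene.

Both the ethyl member and the trifluoromethyl member have the same azine on the left-hand side: a six-membered ring of four nitrogen atoms and two carbon atoms, running C8, N7, N2, C10, N6, N11, with a methyl group on C8 and a hydrogen on C10. The second molecule on the left-hand side of each member is an alkene whose double bond joins C1 and C5, with a nitro group on C1. The right-hand side of each is one bicyclic molecule with C8 and C10 as bridgeheads, joined by three bridges of two atoms each: N7 and N2, N11 and N6, C5 and C1. The new bonds are C8-C5 and C10-C1. C5-C1 drops to a single bond. C8-N7, C8-N11, N2-C10 and N6-C10 drop to single bonds, and N7-N2 and N11-N6 rise to double bonds. No connection between two atoms of the left-hand side is gone. The one group that is changed is the substituent on C5: an ethyl group in the ethyl member, a trifluoromethyl group in the trifluoromethyl member. On the left-hand side this group is attached to an alkene carbon, one of the atoms whose bonds change, next to C1 with its nitro group. On the right-hand side the group is attached to the same atom, C5, now bonded to the bridgehead C8, which carries the methyl group.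

Only the medium changes; the reaction energies stay electronic and at B3LYP-D3(BJ)/def2-SVP; two reaction energies within 1.0 kcal/mol of each other are too close to call; otherwise the more negative one is named as the lower; structures are not part of the comparison: reactants and products are the gas-phase ones in both media; right-hand side less left-hand side, taken between the separate, relaxed molecules of the two sides: that is either member's reaction energy.

Taken in the gas phase, the reaction energy is -18.2 kcal/mol in the ethyl member's case and -22.0 kcal/mol in the trifluoromethyl member's; the two differ by 3.8 kcal/mol, with the trifluoromethyl member the lower.

The ethyl member has a reaction energy of -15.3 kcal/mol in a conductor-like polarizable continuum model of acetonitrile, the trifluoromethyl member one of -19.1 kcal/mol: the trifluoromethyl member is lower in reaction energy by 3.8 kcal/mol.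

On paper, the trifluoromethyl member's reaction forwards and the ethyl member's backwards add up to an exchange, whose energy is the trifluoromethyl member's reaction energy less the ethyl member's.

As the medium changes, the ethyl member's reaction energy shifts by +2.9 kcal/mol, the trifluoromethyl member's by +2.9 kcal/mol; the difference is -3.8 kcal/mol both times: unchanged to the tenth.

From 277 reactions of this class 319 pairs were formed and counted: signs aside, the median is 1.5 kcal/mol for a reaction energy's shift and 0.7 kcal/mol for a difference's change, and 1.3 kcal/mol bounds the change in eight pairs out of ten; for the 233 pairs that can be ranked in the gas phase, the ranking in the conductor-like model of acetonitrile is the same in 207, reversed in none and too close to call in 26; this pair was itself counted for the class.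

On a further pair from this class, no correction is applied: the difference in the gas phase is taken over in the conductor-like model of acetonitrile, and eight times out of ten that misses by 1.3 kcal/mol or less; in 207 of the 233 ranked pairs the lower member stays the same; a difference changes by 0.7 kcal/mol in the median, a reaction energy on its own shifts by 1.5 kcal/mol: at least twice as much; the 1.3 kcal/mol reflects how the differences scatter, not how accurate the continuum model is.

In this pair the difference is the same to the tenth at both settings, within the rule's 1.3 kcal/mol; the ranking is the same both times: the trifluoromethyl member lies lower in the gas phase and in the conductor-like model of acetonitrile.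

How often such an estimate holds was counted on some computed cases of the class; for further cases it may hold less often.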